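`C[C@H](N[CH:6]=[O:8])[CH2:4][OH:7]`

The ring of atoms in which the bonds change has six members at the saddle point: C4, H4, C6, O8, H7 and O7. The reaction as drawn is `C[C@H](N[CH:6]=[O:8])[CH2:4][OH:7]>>C[C@H](N[CH2:6][OH:8])[CH:4]=[O:7]`. The bonds that change in this step: a carbon-hydrogen bond forms, a hydrogen-oxygen bond forms, a carbon-hydrogen bond breaks, a hydrogen-oxygen bond breaks, a carbon-oxygen single bond becomes a double bond and a carbon-oxygen double bond becomes a single bond; the members of its class, steps that start from one molecule, drawn from two public data sets and recomputed here, share this pattern. For the class it counts which bonds change and which of them share an atom, nothing else in the molecule; no member has more than 10 non-hydrogen atoms.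

The reactant is one open-chain molecule, built around a stereocentre that carries a methyl group, a hydrogen, a hydroxymethyl arm and the nitrogen of a formamide group. C4 is the carbon of the hydroxymethyl arm: it bears H4, a second hydrogen and the hydroxyl oxygen O7, and O7 bears H7. C6 is the formyl carbon, with its own hydrogen, the nitrogen and a double bond to O8. Along the chain, two atoms lie between C4 and C6: the stereocentre and the nitrogen. Both hydrogens end up on the formamide side. C4-H4 and O7-H7 break, while C6-H4 and O8-H7 form. C4-O7 rises to a double bond and C6-O8 drops to a single bond. The product is new at both ends: C4 is now an aldehyde carbon with one hydrogen, and C6 is a methylene carbon bearing the former H4 and joined to the nitrogen and to O8, a hydroxyl oxygen that now bears the former H7.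

The two barriers told here count from the minimum at the reactant end of the path; in this class one molecule passes through the saddle point; all at B3LYP-D3(BJ)/def2-SVP in the gas phase, the geometries and harmonic frequencies too. Zero-point energy is what a molecule's vibrations keep at absolute zero; a barrier takes in its change from starting point to saddle point. This step's barrier is 59.4 kcal/mol in electronic energy and 54.8 kcal/mol with zero-point energy: a correction of -4.6 kcal/mol. Over 76 counted steps of the class: a median correction of -4.2 kcal/mol, -5.1 kcal/mol to -3.3 kcal/mol for four in five; this step's correction lies inside that range. An estimate for a further step of the class: its electronic barrier with 4.2 kcal/mol taken off, give or take 0.9 kcal/mol; at least four counted steps in five bear that out. For this step the median correction gives 55.2 kcal/mol, the computed barrier 54.8 kcal/mol: a gap of 0.4 kcal/mol, inside the margin.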